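How high is the barrier of this step, and what does its transition state look like?

Let us take it the way the forecaster had to. It could see the two structures, the list of bonds that change, the level of theory, the medium and what was asked, and it could see no number from the calculation. So we begin from the drawing as well. The step is `C/[C:5](N)=[C:7](/N)[CH2:9][CH:1]=O>>C[C:5]1(N)[C:7](N)([CH:1]=O)[CH2:9]1`.

Read the left side first. C5 and C7 share a double bond, and each of them bears an amino group. C5 also bears a methyl group. C7 is joined to the methylene carbon C9, and C9 is joined to C1, the carbon of the aldehyde group. On the right side C5, C7 and C9 make a three-membered ring. C7 now bears the formyl group as well as its amino group, and C5 keeps its methyl and amino groups. Two bonds form: C9-C5 closes the ring, and C7-C1 gives the formyl carbon its new partner. One bond breaks, C9-C1, and C7-C5 drops to a single bond.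

The forecaster pictured C1 passing from C9 over to C7 in a bridged arrangement of three centres, with C9-C5 closing the ring in the same movement. The forecaster reasoned that the reactant would give up the conjugation of its two nitrogen lone pairs with the double bond. It reasoned that the three-membered ring would be a further cost. The forecaster concluded that the step should be strongly uphill and that the transition state should sit late along the path. The forecaster judged a neutral migration across a double bond to be intrinsically difficult. It mistook the aldehyde carbon for a poor migrating group, though formyl is generally a good one. The forecaster guessed a barrier from those two points. The forecaster expected C1 to sit about equidistant from C9 and C7 at the transition state. It expected C9-C1 to be slightly longer than C7-C1 since C9-C5 should by then be largely formed. The forecaster guessed a distance for each of these two bonds.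

Now to the calculation, and to the height of the climb. Unless something else is named, an energy here is an electronic energy at ωB97M-V/def2-TZVP on geometries from B3LYP-D3(BJ)/def2-SVP in the gas phase, and a barrier is counted from the minimum at the reactant end of the path. The calculation gives a 59.7 kcal/mol barrier in electronic energy above the minimum at the reactant end of the path at ωB97M-V/def2-TZVP//B3LYP-D3(BJ)/def2-SVP in the gas phase. The blind forecast of 52.0 kcal/mol for the barrier in electronic energy above the minimum at the reactant end of the path at ωB97M-V/def2-TZVP//B3LYP-D3(BJ)/def2-SVP in the gas phase lies 7.7 kcal/mol under the calculated value. For the two ends of the step it also yields a reaction energy in electronic energy between the minima at the two ends of the path at ωB97M-V/def2-TZVP//B3LYP-D3(BJ)/def2-SVP in the gas phase that comes to 8.4 kcal/mol.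

Next, the carbon that moves. The optimised structures along the path have C7-C1 at 1.49 Å at the product end of the path and C7-C1 at 1.57 Å at the transition state. The forecast of 2.05 Å for C7-C1 is 0.48 Å longer than the calculated value. On the bond that C1 leaves, the computed values are C9-C1 at 1.51 Å at the reactant end of the path and C9-C1 at 1.58 Å at the transition state. Regarding that second distance, the forecast of 2.10 Å for C9-C1 is 0.52 Å longer than the calculated value. Side by side, C7-C1 at the transition state, 1.57 Å, and C9-C1, 1.58 Å, are about the same. The ring bond stands at C9-C5 at 2.03 Å at the transition state, with C9-C5 at 1.50 Å at the product end of the path.

For the look of the transition state the measure is the bond order, and charges are IAO charges and bond orders are Wiberg bond orders in the IAO basis, at B3LYP-D3(BJ)/def2-SVP. The calculation has a C7-C1 bond order of 0.82 at the transition state and a C9-C1 bond order of 0.81. The ring bond and the old double bond show a C9-C5 bond order of 0.43 and a C7-C5 bond order of 1.17. The carbon that moves carries a charge of 0.27 e on C1 at the reactant end of the path and a charge of 0.17 e on C1 at the transition state. As for the course of the path, the path has a single stage. Along the path C7-C1 changes before C9-C5. C7-C1 has covered 80% of the way to its product bond order at the transition state, and C9-C5 has covered 44% of the way to its product bond order. So C9-C5 is less fully formed there than the forecaster expected. C9-C1 has covered 18% of the way to its product bond order. Across the step, the three forming and breaking bonds have made 47% of their change in bond order on average. The blind forecast that the transition state would be late does not hold: this is a central transition state.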